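Student: In `CC(C)OC(C)(C)[CH:3]=[O+:4][BH3-:8]>>CC(C)OC(C)(C)[CH2:3][O:4][BH2:8]`, which bonds have to be made and broken, and what are the molecules on each side?

Tutor: H8-C3 is the bond to make, and B8-H8 is the bond to break. The step drawn here, read from left to right, is a hydride shift from boron to carbon in the Lewis adduct of a borane and a carbonyl compound. Take the left side first. It is one molecule, an aldehyde whose carbonyl oxygen O4 is bonded to boron B8. C3 is the carbonyl carbon, double-bonded to O4. It bears one hydrogen and a carbon that carries two methyl groups and an isopropoxy oxygen. B8 bears three hydrogens, and H8 is one of them. The formal charges are drawn as plus on O4 and minus on B8. Now the right side. It is also one molecule, a neutral alkoxyborane with no formal charge on any atom. C3 bears two hydrogens, and H8 is one of them. C3-O4 drops to a single bond. O4 has two single bonds, one to C3 and one to B8. B8 bears two hydrogens. Counting neighbours, B8 has four on the left side and three on the right side, while C3 has three on the left side and four on the right side.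

The energies are electronic, in the gas phase; each reaction energy is taken between the reactant and the product, each at its lowest located minimum; the two levels differ in how the energy is computed, not in the structures: the geometries are those of B3LYP-D3(BJ)/def2-SVP. From B3LYP-D3(BJ)/def2-SVP to B3LYP-D3(BJ)/def2-TZVP this step's reaction energy goes from -38.4 kcal/mol to -36.9 kcal/mol; the shift is +1.5 kcal/mol. In this class, with 253 steps counted, the shift has its median at +1.1 kcal/mol; +0.3 kcal/mol to +1.5 kcal/mol holds eight of ten; this step, one of those counted, lies at the upper end of that span. For a further step of this class, the class's rule gives that step's reaction energy at B3LYP-D3(BJ)/def2-TZVP as the one at B3LYP-D3(BJ)/def2-SVP plus 1.1 kcal/mol, usually to within 0.8 kcal/mol, as far as that span reaches from the median; the margin tells how well the one level can stand in for the other in this class, not how accurate either is. Applied to this step, the rule turns -38.4 kcal/mol into -37.3 kcal/mol (plus 1.1 kcal/mol), against -36.9 kcal/mol at B3LYP-D3(BJ)/def2-TZVP, 0.4 kcal/mol away, inside the margin.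

How often such an estimate holds was counted on some computed cases of the class; for further cases it may hold less often.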